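`CS[C:4](=[S:8])[O:5][CH2:7][CH2:2]O[Si](C)(C)C>>CS[C:4]([SH:8])=[O:5].C[Si](C)(C)O[CH:2]=[CH2:7]`

`CS[C:4](=[S:8])[O:5][CH2:7][CH2:2]CC#N>>CS[C:4]([SH:8])=[O:5].N#CC[CH:2]=[CH2:7]`

One class holds both reactions shown: taken from left to right as drawn, either one is a Chugaev elimination.

Same in both: each left-hand side is one molecule, a chain that starts at a methylthio group on C4. C4 carries S8 by a double bond and O5 by a single bond, O5 is joined to C7, C7 to C2, and C2 bears H2. Each right-hand side is two molecules. One of them is identical in the two reactions: the methylthio group on C4, with O5 and S8 on that carbon and the former H2 now on S8. The other is an alkene built on C2 and C7.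

Bonds, told once for both reactions: H2-S8 forms, H2-C2 breaks and C7-O5 breaks. C2-C7 rises to a double bond, O5-C4 rises to a double bond, and C4-S8 drops to a single bond.

The one changed group sits on C2. The trimethylsiloxy member has a trimethylsiloxy group there, bound through its oxygen; the cyanomethyl member has a cyanomethyl group, bound through its methylene carbon. On both sides of each reaction the group stands directly on C2, an atom whose bonds change. On the right-hand side C2 is the substituted alkene carbon and C7 the unsubstituted methylene end.

The structures of reactants and products were optimised once, at B3LYP-D3(BJ)/def2-SVP, and both levels use them; which member has the lower, that is the more negative, reaction energy is said only for differences above 1.0 kcal/mol; only the level changes; the reaction energies stay electronic and in the gas phase; both reaction energies are defined alike: the difference between the separate, relaxed molecules of the two sides, with the left-hand side subtracted.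

The trimethylsiloxy member's reaction energy at M06-2X/def2-TZVP amounts to 8.3 kcal/mol, the cyanomethyl member's to 13.9 kcal/mol, so that the trimethylsiloxy member lies 5.6 kcal/mol lower.

At ωB97M-V/def2-TZVP the trimethylsiloxy member shows a reaction energy of 6.7 kcal/mol, the cyanomethyl member one of 12.6 kcal/mol: a difference of 5.9 kcal/mol, and the trimethylsiloxy member lies lower.

Subtracting the trimethylsiloxy member's reaction energy from the cyanomethyl member's gives the energy of a formal exchange: the cyanomethyl member's reaction forwards, the trimethylsiloxy member's backwards.

As the level changes, the trimethylsiloxy member's reaction energy shifts by -1.6 kcal/mol, the cyanomethyl member's by -1.3 kcal/mol; with its sign, the difference is +5.6 kcal/mol before and +5.9 kcal/mol after the change, 0.3 kcal/mol apart.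

From 90 reactions of this class 74 pairs were formed and counted: this change of level shifts a reaction energy by 0.9 kcal/mol and the difference within a pair by 0.3 kcal/mol, median sizes; in eight pairs out of ten the difference changes by at most 0.6 kcal/mol; ranking is possible at M06-2X/def2-TZVP for 59 pairs: at ωB97M-V/def2-TZVP the ranking comes out the same in 57, opposite in none, too close to call in 2; this pair is part of that count.

If a further pair from the class is to be judged, carry the difference at M06-2X/def2-TZVP over unchanged; eight times out of ten the difference at ωB97M-V/def2-TZVP lies within 0.6 kcal/mol of that; of the 59 ranked pairs the ranking survives in 57; for a single reaction energy the median shift is 0.9 kcal/mol, two times the difference's 0.3 kcal/mol or more; the counts compare one setting with the other and give no verdict on either level.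

For this pair the rule is off by 0.3 kcal/mol, a miss within the 0.6 kcal/mol that covers eight pairs in ten; at M06-2X/def2-TZVP as at ωB97M-V/def2-TZVP, the lower reaction energy belongs to the trimethylsiloxy member.

How often such an estimate holds was counted on some computed cases of the class; for further cases it may hold less often.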